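In `FC(F)(F)[C:8]([CH:5]=[C:6]=[O:2])=[O:9]` the trifluoromethyl group sits on C8, C8 carries the carbonyl oxygen O9, and C5 links C8 to the ketene carbon C6, which bears O2. In `COCC[C:3](C)=[O:7]` the carbonyl carbon C3 carries a methyl group and a methoxyethyl chain, and O7 is its oxygen. The reaction as drawn is `FC(F)(F)[C:8]([CH:5]=[C:6]=[O:2])=[O:9].COCC[C:3](C)=[O:7]>>COCC[C@@:3]1(C)[O:9][C:8](C(F)(F)F)=[CH:5][C:6](=[O:2])[O:7]1`. The step drawn here, read from left to right, is a [4+2] cycloaddition of an alpha-oxoketene with a carbonyl compound to a 1,3-dioxin-4-one. The bonds O9-C3 and C6-O7 form. C8-C5 rises to a double bond, while O9-C8, C5-C6 and C3-O7 each drop to a single bond. The product `COCC[C@]1(C)OC(=O)C=C(C(F)(F)F)O1` holds a six-membered ring.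

The forecaster reasoned that C6 should be strongly electrophilic. It thought that the trifluoromethyl group would make C6 even more electron-poor. The forecaster assumed that the methoxyethyl chain would take no electronic part in the step. Closure of the ketene onto a carbonyl partner should be intrinsically easy in the gas phase. The forecaster reasoned that the ketene should sit high in energy and that its conversion into an ester-like ring should pay. It judged that conjugation between O9 and the carbonyl at C6 should stabilise the ring further. It expected a clearly exothermic step.

The energies need a common footing: unless something else is named, an energy here is an electronic energy at ωB97M-V/def2-TZVP on geometries from B3LYP-D3(BJ)/def2-SVP in the gas phase, and a barrier is counted from the separated molecules. The step has a barrier in electronic energy above the separated molecules at ωB97M-V/def2-TZVP//B3LYP-D3(BJ)/def2-SVP in the gas phase that comes to 2.8 kcal/mol. The blind forecast of 13.0 kcal/mol for the barrier in electronic energy above the separated molecules at ωB97M-V/def2-TZVP//B3LYP-D3(BJ)/def2-SVP in the gas phase lies 10.2 kcal/mol over the calculated value. With zero-point energy the path shows a barrier in electronic energy with zero-point energy above the separated molecules at ωB97M-V/def2-TZVP//B3LYP-D3(BJ)/def2-SVP in the gas phase that comes to 4.3 kcal/mol. Enthalpy gives a barrier in enthalpy above the separated molecules at ωB97M-V/def2-TZVP//B3LYP-D3(BJ)/def2-SVP in the gas phase that comes to 3.9 kcal/mol. Free energy brings a barrier in free energy (harmonic, 1 atm) above the separated molecules at ωB97M-V/def2-TZVP//B3LYP-D3(BJ)/def2-SVP in the gas phase that comes to 16.8 kcal/mol. The Grimme treatment of low modes gives a barrier in free energy (low modes after Grimme, 1 atm) above the separated molecules at ωB97M-V/def2-TZVP//B3LYP-D3(BJ)/def2-SVP in the gas phase that comes to 18.1 kcal/mol. The standard state of a free energy for dissolved species is a reference concentration, a molar one, in place of the reference pressure of a gas. On the molar scale the harmonic free energy shows a barrier in free energy (harmonic, 1 M) above the separated molecules at ωB97M-V/def2-TZVP//B3LYP-D3(BJ)/def2-SVP in the gas phase that comes to 14.9 kcal/mol. With low modes after Grimme, the same scale yields a barrier in free energy (low modes after Grimme, 1 M) above the separated molecules at ωB97M-V/def2-TZVP//B3LYP-D3(BJ)/def2-SVP in the gas phase that comes to 16.2 kcal/mol.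

The minimum at the reactant end of the path, where the two partners form a complex, offers a second zero. From there the calculation has a barrier in electronic energy above the complex of the two partners at ωB97M-V/def2-TZVP//B3LYP-D3(BJ)/def2-SVP in the gas phase that comes to 8.2 kcal/mol. The free-energy counterpart is a barrier in free energy (harmonic, 1 atm) above the complex of the two partners at ωB97M-V/def2-TZVP//B3LYP-D3(BJ)/def2-SVP in the gas phase that comes to 9.8 kcal/mol. The two zeros can also be compared directly. Counted from the complex of the two partners the barrier in electronic energy at B3LYP-D3(BJ)/def2-SVP in the gas phase is 9.1 kcal/mol higher than counted from the separated molecules. The depth of the complex is no sharp number here: in a double-zeta basis close partners borrow each other's basis functions, and that lowers both the complex and the transition state by a few kcal/mol against the separated molecules.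

The path ends with a reaction energy of -21.0 kcal/mol in electronic energy between the minima at the two ends of the path at ωB97M-V/def2-TZVP//B3LYP-D3(BJ)/def2-SVP in the gas phase. The same path has a reaction energy of -18.5 kcal/mol in electronic energy between the minima at the two ends of the path at B3LYP-D3(BJ)/def2-SVP in the gas phase. The calculation finds a reaction energy of -29.2 kcal/mol in electronic energy between the separate, relaxed molecules of the two sides at ωB97M-V/def2-TZVP//B3LYP-D3(BJ)/def2-SVP in the gas phase. The blind forecast of -22.0 kcal/mol for the reaction energy in electronic energy between the separate, relaxed molecules of the two sides at ωB97M-V/def2-TZVP//B3LYP-D3(BJ)/def2-SVP in the gas phase lies 7.2 kcal/mol over the calculated value.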